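What can the drawing alone settle? In `O=[N+]([O-])/[CH:8]=[CH:4]/[CH:1]=[CH2:7].FC(F)[CH:9]=[O:3]>>O=[N+]([O-])[C@H:8]1[CH:4]=[CH:1][CH2:7][O:3][C@@H:9]1C(F)F` the nitro group sits on C8. That atom gains a bond: C8-C9 forms to the carbonyl carbon, and C7-O3 forms at the other end of the diene, so a ring of six atoms closes. The aldehyde `[O:3]=[CH:9]C(F)F` carries a difluoromethyl group on C9. The 2-furyl member, `[CH2:7]=[CH:1]/[CH:4]=[CH:8]/c1ccco1`, carries its ring on the same C8, and this group is the one change between the two. The varied group therefore stands directly on a reacting atom.

What should that swap do, before any number is seen? The forecaster reasoned that the difluoromethyl group would leave the aldehyde electron-poor and that the pairing would work best with an electron-rich diene. The 2-furyl group should feed the diene through conjugation and raise its filled level. The nitro group should drag density out of the diene and leave two poor partners facing each other. The forecaster concluded that the 2-furyl member would have the lower barrier and put a figure on the gap.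

Unless the sentence names something else, read every energy as electronic energy at ωB97M-V/def2-TZVP on geometries from B3LYP-D3(BJ)/def2-SVP in the gas phase and every barrier as measured from the separated molecules. Each member's transition state is the exo one; the endo paths are not compared here. On the order of the two barriers, the blind forecast that the 2-furyl member would have the lower barrier does not hold: the barrier in electronic energy above the separated molecules at ωB97M-V/def2-TZVP//B3LYP-D3(BJ)/def2-SVP in the gas phase for the nitro member, 21.7 kcal/mol, is lower than that for the 2-furyl member, 22.9 kcal/mol. The blind forecast of 5.0 kcal/mol for the gap by which the 2-furyl member would lie below the other, both barriers taken in electronic energy above the separated molecules at ωB97M-V/def2-TZVP//B3LYP-D3(BJ)/def2-SVP in the gas phase, came out 6.2 kcal/mol too large.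

What does swapping the group do to the barrier, then? The barrier in electronic energy above the separated molecules at ωB97M-V/def2-TZVP//B3LYP-D3(BJ)/def2-SVP in the gas phase of the nitro member lies 1.2 kcal/mol below that of the 2-furyl member.

What has to be known about the two transition states? For what comes next, by bond order is meant the Wiberg bond order in the IAO basis, by charge the IAO charge, at B3LYP-D3(BJ)/def2-SVP. The group sits on C8, and the bond to ask about now is C8-C9. The two members are about the same in the C8-C9 distance, the charge on C7 and the charge on O3, all at the transition state. The other forming bond is C7-O3. C7-O3 at the transition state of the 2-furyl member, 1.95 Å, is shorter than that bond at the transition state of the nitro member, 2.00 Å. How evenly do the two bonds of the 2-furyl member change? C7-O3 and C8-C9 are about equally far along at the transition state of the 2-furyl member. Where on the path does each saddle point stand? The transition state of the 2-furyl member is central, and the transition state of the nitro member is early.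

And the charges on the two carbons that C8-C9 joins? The charge on C8 at the transition state of the 2-furyl member, -0.17 e, is more negative than that at the transition state of the nitro member, -0.13 e, and the charge on C9 at the transition state of the nitro member, 0.13 e, is more positive than that at the transition state of the 2-furyl member, 0.10 e.

Where does the step end? The reaction energy in electronic energy between the separate, relaxed molecules of the two sides at ωB97M-V/def2-TZVP//B3LYP-D3(BJ)/def2-SVP in the gas phase for the 2-furyl member, -27.7 kcal/mol, is higher than that for the nitro member, -30.7 kcal/mol.

One question remains: how much of the barrier gap hangs on the method? The barrier in electronic energy above the separated molecules at B3LYP-D3(BJ)/def2-SVP in the gas phase for the nitro member, 14.3 kcal/mol, is lower than that for the 2-furyl member, 16.0 kcal/mol.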